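The question: how high is the barrier of the step `COC(=O)C[C:7]#[N+:4][S-:8].N#CC[N:2]=[CH2:3]>>COC(=O)C[C:7]1=[N:4][S:8][N:2](CC#N)[CH2:3]1`, and how does that number depend on the way it is quoted?

In `COC(=O)C[C:7]#[N+:4][S-:8]`, C7 carries a methylene group that leads on to the ester group, and N4 stands between C7 and S8, with a formal positive charge on N4 and a formal negative charge on S8. In `N#CC[N:2]=[CH2:3]`, N2 carries a methylene group bearing the cyano group, and C3 is the methylene end of the double bond to N2. C7-C3 forms and S8-N2 forms. C3-N2 drops to a single bond, and C7-N4 is a double bond in the drawn product. The product `COC(=O)CC1=NSN(CC#N)C1` holds a five-membered ring, and the ester group and the cyano group both stay on their side chains.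

As drawn, from left to right, this step is a 1,3-dipolar cycloaddition of a nitrile sulfide to an imine. This way round is one of two ways in which these two partners could add; calculation alone does not settle which way such partners take in an experiment.

What does the step cost, counted from the separated molecules? Which number takes its place when zero-point energy, enthalpy or free energy is counted, and what do other levels give on the same geometries?

For all that comes, unless the sentence names something else, read every energy as electronic energy at ωB97M-V/def2-TZVP on geometries from B3LYP-D3(BJ)/def2-SVP in the gas phase and every barrier as measured from the separated molecules. The calculation gives a barrier that comes to 10.3 kcal/mol above the separated molecules, in electronic energy at ωB97M-V/def2-TZVP//B3LYP-D3(BJ)/def2-SVP in the gas phase.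

Zero-point energy is the first term to enter, and with it the step shows a barrier that comes to 11.8 kcal/mol above the separated molecules, in electronic energy with zero-point energy at ωB97M-V/def2-TZVP//B3LYP-D3(BJ)/def2-SVP in the gas phase. Enthalpy comes next, with a barrier that comes to 11.0 kcal/mol above the separated molecules, in enthalpy at ωB97M-V/def2-TZVP//B3LYP-D3(BJ)/def2-SVP in the gas phase. Free energy then brings a barrier that comes to 26.3 kcal/mol above the separated molecules, in free energy (harmonic, 1 atm) at ωB97M-V/def2-TZVP//B3LYP-D3(BJ)/def2-SVP in the gas phase.

The treatment of low modes after Grimme gives each vibration an entropy between that of a harmonic oscillator and that of a free rotor, the closer to the rotor the softer the vibration, while zero-point energy and enthalpy stay harmonic. On this treatment the step shows a barrier that comes to 26.4 kcal/mol above the separated molecules, in free energy (low modes after Grimme, 1 atm) at ωB97M-V/def2-TZVP//B3LYP-D3(BJ)/def2-SVP in the gas phase.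

The standard state is the remaining choice. The harmonic treatment then carries a barrier that comes to 24.4 kcal/mol above the separated molecules, in free energy (harmonic, 1 M) at ωB97M-V/def2-TZVP//B3LYP-D3(BJ)/def2-SVP in the gas phase. The treatment of the low modes carries a barrier that comes to 24.5 kcal/mol above the separated molecules, in free energy (low modes after Grimme, 1 M) at ωB97M-V/def2-TZVP//B3LYP-D3(BJ)/def2-SVP in the gas phase.

Now the geometries stay as they are and the level changes. What does each level give? The barrier in electronic energy above the separated molecules in the gas phase, always with the saddle point and the minima on both sides as optimised at B3LYP-D3(BJ)/def2-SVP, comes to 3.2 kcal/mol at B3LYP-D3(BJ)/def2-SVP, 10.1 kcal/mol at M06-2X/6-311+G(d,p), 3.0 kcal/mol at PBE0-D3(BJ)/def2-SVP, 11.3 kcal/mol at ωB97X-D/6-311+G(d,p) and 10.3 kcal/mol at ωB97M-V/def2-TZVP.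

Each shift is now counted against the level of the geometries. From B3LYP-D3(BJ)/def2-SVP to M06-2X/6-311+G(d,p)//B3LYP-D3(BJ)/def2-SVP the barrier, counted from the separated molecules, rises by 6.9 kcal/mol; both barriers are in electronic energy in the gas phase. Next, from B3LYP-D3(BJ)/def2-SVP to PBE0-D3(BJ)/def2-SVP//B3LYP-D3(BJ)/def2-SVP the barrier, counted from the separated molecules, moves by 0.2 kcal/mol: the two values count as about the same; both barriers are in electronic energy in the gas phase. Finally, from B3LYP-D3(BJ)/def2-SVP to ωB97X-D/6-311+G(d,p)//B3LYP-D3(BJ)/def2-SVP the barrier, counted from the separated molecules, rises by 8.1 kcal/mol; both barriers are in electronic energy in the gas phase.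

Where does the step lead? The ring closure shows a reaction energy that comes to -24.8 kcal/mol between the minima at the two ends of the path, in electronic energy at B3LYP-D3(BJ)/def2-SVP in the gas phase. The step has a reaction energy that comes to -34.9 kcal/mol between the minima at the two ends of the path, in electronic energy at ωB97M-V/def2-TZVP//B3LYP-D3(BJ)/def2-SVP in the gas phase.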